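The six-membered ring of `O=c1o[cH:3][cH:8][cH:4][cH:9]1` holds one ring oxygen and one lactone carbonyl group. C3 is bonded to the ring oxygen, C9 is bonded to the carbonyl carbon, and C8 and C4 stand between them, each bearing one hydrogen. Written with localised bonds, the ring has its double bonds at C8-C3 and C9-C4, with C4-C8 single between them. These four carbons form a diene whose ends are C3 and C9.

The partner `O=C1C[C:5](=[CH2:1])C(=O)O1` is a five-membered cyclic anhydride: two carbonyl groups are joined through the ring oxygen, and C5 and a ring methylene group complete the ring. C5 is bonded to one carbonyl carbon and to that ring methylene group, and a double bond outside the ring joins it to C1. C1 bears two hydrogens and no other group.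

The reaction as drawn is `O=c1o[cH:3][cH:8][cH:4][cH:9]1.O=C1C[C:5](=[CH2:1])C(=O)O1>>O=C1C[C@@:5]2(C(=O)O1)[C@H:9]1C(=O)O[C@H:3]([CH:8]=[CH:4]1)[CH2:1]2`. C9-C5 forms and C3-C1 forms, which makes two new carbon-carbon bonds. The diene carbon next to the lactone carbonyl group thus meets the alkene carbon that carries the anhydride carbonyl group, and the diene carbon on the ring oxygen meets the methylene end. In the same step, C5-C1, C9-C4 and C8-C3 each drop to a single bond, and C4-C8 rises to a double bond.

No atom is lost, and every atom of both partners stands in the product `O=C1C[C@@:5]2([CH2:1][C@H:3]3[CH:8]=[CH:4][C@@H:9]2C(=O)O3)C(=O)O1`. Its new six-membered carbon ring runs through C5, C9, C4, C8, C3 and C1. The lactone carbonyl carbon and the lactone oxygen now form a two-atom bridge between C9 and C3. C5 is bonded to four carbons and is shared by the new carbon ring and the intact anhydride ring. The product as drawn has defined configurations at C3, C5 and C9.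

Energies are electronic, at B3LYP-D3(BJ)/def2-SVP; the barrier is counted from the complex of the two partners; each number in a solvent rests on single points at the gas-phase geometries and is set against the gas phase; 0.5 kcal/mol or less counts as about the same. For this step the calculation finds a barrier of 21.7 kcal/mol in the gas phase. In acetonitrile the conductor-like model lowers the barrier by 2.0 kcal/mol and SMD lowers it by 2.3 kcal/mol. In toluene the conductor-like model lowers the barrier by 1.1 kcal/mol and SMD lowers it by 1.0 kcal/mol. Of the two solvents in the conductor-like model, acetonitrile gives the lower barrier, by 0.9 kcal/mol. The charges are IAO charges. The labelled atoms are the diene carbons C3, C8, C4 and C9 of the lactone ring and the alkene carbons C5 and C1 of the anhydride partner, and at them C9-C5 and C3-C1 form, C5-C1, C9-C4 and C8-C3 drop to single bonds, and C4-C8 rises to a double bond. At the transition state the labelled atoms bear about as much charge, signs aside, as at the reactant end of the path. Take 100 steps computed alike whose labelled atoms bear about as much charge, signs aside, at the transition state: acetonitrile in the conductor-like model lowers the barrier in 47 of them, leaves it about the same in 35 and raises it in 18; this step is among the 47 with the lower barrier; in SMD acetonitrile lowers this step's barrier.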